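`[H]/N=c1\onc[cH:3][cH:5]1>>[H]/N=C1\O[N-]C=[C+:3][CH2:5]1` is the first reaction and `C[C:11](O/[C:7](N)=[CH:1]/C)=[O:9]>>C[C:11]12O[C:7]1(N)[CH:1](C)[O:9]2` is the second reaction. Question to carry through these notes: which has the higher barrier, the hydrogen shift between two neighbouring ring carbons or the ring closure of the acetate onto its own alkene, and does the answer stay the same from electronic energy to free energy?

Structures, starting with the hydrogen shift. The reactant `[H]/N=c1\onc[cH:3][cH:5]1` is a single six-membered ring. Going round it: a carbon that carries an exocyclic imine, then an oxygen, then a nitrogen, then a carbon with one hydrogen, then C3 with H3 on it, then C5 with its own hydrogen, and back to the imine carbon. The imine nitrogen outside the ring carries one hydrogen. Count of bonds to hydrogen: four, namely one on the imine nitrogen, one on the unlabelled ring carbon next to the ring nitrogen, one on C3 and one on C5. C3 and C5 are direct neighbours in the ring. What happens: C3-H3 breaks and C5-H3 forms, and nothing else is made or cut. The reacting atoms C3, H3 and C5 form a ring of three atoms at the saddle point. In the product `[H]/N=C1\O[N-]C=[C+:3][CH2:5]1` the ring is still six-membered, with the imine, the oxygen and the nitrogen in the same places. New is that C5 now carries two hydrogens and is a methylene carbon, while C3 has no hydrogen left. C3 is drawn with a positive charge and a double bond to the unlabelled ring carbon, and the ring nitrogen is drawn with a negative charge. The reactant is drawn with no formal charge anywhere.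

Now the ring closure. The reactant `C[C:11](O/[C:7](N)=[CH:1]/C)=[O:9]` is an open chain, an acetate ester of an enol. The alkene runs between C1 and C7. C1 carries a methyl group and one hydrogen; C7 carries an amino group and the ester oxygen. That oxygen links C7 to C11, the carbonyl carbon, which has its own methyl group and the carbonyl oxygen O9. Bonds to hydrogen: three in each methyl group, one on C1, two on the amino nitrogen, nine altogether. Two bonds form: C11-C7 forms between the carbonyl carbon and the amino-bearing alkene carbon, and C1-O9 forms between the other alkene carbon and the carbonyl oxygen. No bond breaks. C7-C1 drops to a single bond and C11-O9 drops to a single bond. The reacting atoms C11, C7, C1 and O9 form a ring of four atoms at the saddle point. The product `C[C:11]12O[C:7]1(N)[CH:1](C)[O:9]2` is bicyclic. One ring is three-membered: C11, the former ester oxygen and C7. The other is four-membered: C11, C7, C1 and O9. C11-C7, the new bond, is the edge shared by the two rings. Alkene and carbonyl group are gone; the amino group stays on C7, the methyl groups stay on C1 and C11.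

Where the drawings part: the hydrogen shift starts from a ring and ends with the same ring, and moves one hydrogen between neighbours; the ring closure starts from a chain and ends with two fused rings, and joins only carbon and oxygen atoms. One bond breaks in the hydrogen shift, none in the ring closure. The product of the hydrogen shift is drawn with separated charges, the bicyclic product is drawn neutral throughout. Where they meet: each molecule contains nitrogen and oxygen, and each keeps all its atoms in one piece. Size, groups and much else differ besides.

Sorting the pair by the atoms involved, one or more of the bonds that form or break in the first reaction end at a hydrogen atom, in the second reaction none does; both start from one molecule and end as one.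

All barriers here stand at ωB97M-V/def2-TZVP on geometries from B3LYP-D3(BJ)/def2-SVP in the gas phase; each barrier is counted from the minimum at the reactant end of the path. Zero-point and thermal terms come from a frequency calculation at B3LYP-D3(BJ)/def2-SVP, at 298.15 K. For the first reaction, in kcal/mol: 81.0 in electronic energy, 77.2 with zero-point energy, 77.3 as an enthalpy, 76.9 as a free energy (harmonic, 1 atm), 77.1 as a free energy (low modes after Grimme, 1 M). The barrier of the second reaction, kind by kind, in kcal/mol: 79.6 (electronic energy), 77.6 (with zero-point energy), 76.9 (enthalpy), 79.7 (free energy, harmonic, 1 atm), 78.7 (free energy, low modes after Grimme, 1 M). Moving the standard state from 1 atm to 1 M leaves both free-energy barriers as they are: in each reaction one species goes in and one saddle point comes out. What is left of the last step once the standard state is set aside, about +0.2 in the first reaction and about -0.9 kcal/mol in the second, is the low modes' treatment after Grimme.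

Back to the hydrogen shift against the ring closure: the first reaction's barrier is the higher by 1.4 kcal/mol in electronic energy and the lower by 1.6 kcal/mol in free energy (low modes after Grimme, 1 M): the two have changed places. The walk of H3 from C3 to C5 has relatives among other computed reactions: among the 830 reactions from one molecule, where a hydrogen goes from carbon to carbon, the zero-point step has a median of -3.7 and its first and last tenth at -5.2 and -2.7 kcal/mol: the first reaction's, -3.8 kcal/mol, lies between these two tenths. On the side of the acetate that closes onto its alkene, -2.0 kcal/mol is the second reaction's zero-point step; the 2,894 reactions from one molecule with no hydrogen among the atoms whose bonds form or break, whose changing bonds close a ring of four, have a median of -1.9, with the first tenth at -3.3 and the last at -0.8 kcal/mol: it lies between the two tenths. Side by side, hydrogen shift and ring closure: zero-point energy shifts the first reaction's barrier by -3.8 and the second reaction's by -2.0 kcal/mol; 1.8 kcal/mol lies between the two steps, and the lower one is the first reaction's. Counting bonds to hydrogen off the drawings gives four in the ring imine and nine in the amino enol acetate, and the first reaction has four modes above 2,500 cm-1 in the reactant and three at the saddle point; the second has nine and nine; in both the first count equals the number of bonds to hydrogen atoms. C3-H3 is the bond to hydrogen that breaks; of the two zero-point steps the modes above 2,500 cm-1 give -4.8 in the first reaction and -0.3 kcal/mol in the second, 4.5 kcal/mol apart, the lower in the first reaction; all other modes together give +1.0 in the first and -1.7 kcal/mol in the second. Beyond the two drawings, as in 79 of 100 pairs of this kind, the reaction with a hydrogen among the atoms whose bonds form or break has the lower zero-point step. The modes above 2,500 cm-1 are the stretches of the bonds to hydrogen; in the first reaction the hydrogen whose bond breaks has no such stretch at the saddle point, and that stretch's zero-point energy comes off the barrier.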